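The reactant `C=[C:7]1[N+:8]([O-:1])=[C:6](N)[C@H:2]1N` is a four-membered ring made of N8, C6, C2 and C7. N8 carries a formal positive charge, bears the negatively charged oxygen O1 and is drawn with a double bond to C6. C6 holds an amino group. Its neighbour C2 is a stereocentre with one hydrogen and a second amino group. C7 closes the ring between C2 and N8 and carries a methylene group outside the ring. The product `C=[C:7](/[C:6](N)=[CH:2]\N)[N:8]=[O:1]` is an open chain. In it C7 keeps the methylene group and N8, and N8 is drawn with a double bond to O1. C7 is now joined to C6, and C6 is drawn with a double bond to C2, each of the two still bearing its amino group.

Reading one structure against the other gives the list of changes. C7-C6 forms across the ring. C7-C2 breaks, and C6-N8 breaks. C6-C2 rises to a double bond, and so does N8-O1. In effect C7 passes from C2 to C6, and C6 then lets go of N8, so the ring opens. Several questions are open. Do the three changes at C7 and C6 happen in one stage? In which order do they come? Where on the path does the transition state lie, and how high is it?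

Two conventions are needed for what comes next: bond orders are Wiberg bond orders in the IAO basis and charges are IAO charges, and the level is B3LYP-D3(BJ)/def2-SVP in the gas phase and the energies are given in electronic energy, unless something else is named; a barrier is counted from the minimum at the reactant end of the path.

On the shape of the path, the path runs in one stage. The triangle of C7, C6 and C2 is the place to look on the way up, with C6-N8 beside it for comparison: at 26% of the stretch of the path in which the bonds change the electronic energy at B3LYP-D3(BJ)/def2-SVP in the gas phase is 56.1 kcal/mol above the minimum at the reactant end of the path, with C7-C6 at 1.70 Å (bond order 0.35), C6-N8 at 1.39 Å (1.08), C7-C2 at 1.83 Å (0.69).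

The next thing to look at is the top of the path and the state of the same three bonds beyond it. On its location, the transition state lies at 45% of the stretch of the path in which the bonds change. Just past that, at 50% of the stretch of the path in which the bonds change the electronic energy at B3LYP-D3(BJ)/def2-SVP in the gas phase is 68.8 kcal/mol above the minimum at the reactant end of the path, with C7-C6 at 1.55 Å (bond order 0.71), C6-N8 at 1.48 Å (0.85), C7-C2 at 2.20 Å (0.23).

The question of sequence concerns the shift of C7 on the one hand and the opening at N8 on the other. For the two bonds at C7, along the path C7-C6 and C7-C2 change together. For the new bond against the ring opening, along the path C7-C6 changes before C6-N8.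

There remains the height. The path itself has a 69.6 kcal/mol barrier in electronic energy above the minimum at the reactant end of the path at B3LYP-D3(BJ)/def2-SVP in the gas phase. A single-point energy on the same geometries yields a 73.1 kcal/mol barrier in electronic energy above the minimum at the reactant end of the path at ωB97M-V/def2-TZVP//B3LYP-D3(BJ)/def2-SVP in the gas phase.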